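Question: for the addition of `C=C[C:4]#[N+:1][O-:3]` to `C=CCN1C(=O)[CH:9]=[CH:5]C1=O`, follow the bonds along the reaction path and say where the transition state lies and how high it is.

Two bonds have to be made, C4-C9 and O3-C5, and none has to be broken outright. The labelled reaction is `C=C[C:4]#[N+:1][O-:3].C=CCN1C(=O)[CH:9]=[CH:5]C1=O>>C=CCN1C(=O)[C@H:9]2[C:4](C=C)=[N:1][O:3][C@H:5]2C1=O`. In `C=C[C:4]#[N+:1][O-:3]` the carbon C4 carries a vinyl group and is triply bonded to N1, which bears the formal positive charge; O3, bonded to N1, bears the formal negative charge. In `C=CCN1C(=O)[CH:9]=[CH:5]C1=O` the atoms C9 and C5 are the two ends of the ring double bond, each next to one carbonyl group of the imide, whose nitrogen carries an allyl group. In the product `C=CCN1C(=O)[C@H:9]2[C:4](C=C)=[N:1][O:3][C@H:5]2C1=O` the bond C4-N1 drops to a double bond and C9-C5 drops to a single bond. The atoms C4, N1, O3, C5 and C9 close a new five-membered ring, joined to the imide ring along the edge between C9 and C5. The vinyl and allyl groups are drawn unchanged on both sides.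

Three things are open. How long are the two new bonds at the start of the bond changes, and what does the energy stand at there? Where on the path does the transition state lie? How high is the barrier?

Two conventions are needed for the answers. For the energies, barriers are counted from the complex of the two partners; unless something else is named they are given in electronic energy, in the gas phase, at B3LYP-D3(BJ)/def2-SVP. For the bonds, bond orders are Wiberg bond orders in the IAO basis and charges are IAO charges.

The place to look at is the pair of gaps between the ends of the three-atom unit C4, N1, O3 and the two alkene carbons. In the calculation, 4% into the stretch of the path in which the bonds change, the electronic energy at B3LYP-D3(BJ)/def2-SVP in the gas phase stands at 6.1 kcal/mol above the complex of the two partners; C4-C9 is 2.56 Å long (bond order 0.07), O3-C5 is 2.53 Å long (0.07).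

How many stages does the bond change have? As computed, along the path the bonds change in one stage.

The next thing to look at is the top of the profile, again with an eye on the same two gaps. As to its place, the transition state comes at 35% of the stretch of the path in which the bonds change. At that spot, 35% into the stretch of the path in which the bonds change, the electronic energy at B3LYP-D3(BJ)/def2-SVP in the gas phase stands at 11.8 kcal/mol above the complex of the two partners; C4-C9 is 2.19 Å long (bond order 0.30), O3-C5 is 2.27 Å long (0.23). On the character of this structure, judged by how far the bond changes have come, the transition state is early.

How do the two new bonds go on beyond the top? For the carbon-carbon bond, C4-C9 reaches half of its change at 47% of the stretch of the path in which the bonds change. For the oxygen-carbon bond, O3-C5 reaches half of its change at 57% of that stretch.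

There remains the height of the barrier. The path's own level yields an 11.8 kcal/mol barrier in electronic energy above the complex of the two partners at B3LYP-D3(BJ)/def2-SVP in the gas phase. An energy evaluation on the same geometries yields a 14.6 kcal/mol barrier in electronic energy above the complex of the two partners at ωB97M-V/def2-TZVP//B3LYP-D3(BJ)/def2-SVP in the gas phase.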